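`CC[C:2]#[N+:1][O-:4].CC[C:8](C)=[CH2:5]>>CC[C:2]1=[N:1][O:4][C@@:8](C)(CC)[CH2:5]1`

`[CH:2]#[N+:1][O-:4].CC[C:8](C)=[CH2:5]>>CC[C@@:8]1(C)[O:4][N:1]=[CH:2][CH2:5]1`

The pair shown is made of two reactions of a single class: from left to right as drawn, a 1,3-dipolar cycloaddition of a nitrile oxide to an alkene each time.

Both members take the same alkene on the left-hand side: a double bond C5-C8, with C5 a methylene end and C8 carrying a methyl and an ethyl group. Its partner is a nitrile oxide, with a triple bond C2-N1, a formal positive charge on N1 and a formal negative charge on O4. On the right-hand side of each reaction stands one molecule, a five-membered ring of C2, N1, O4, C8 and C5. Two bonds form, alike in both members: C2-C5 and O4-C8 close the ring. C5-C8 drops to a single bond, C2-N1 is drawn double in the ring, and the formal charges are gone. No pair of labelled atoms bonded on the left-hand side is parted on the right-hand side. The one group that is changed sits on C2: the ethyl member has an ethyl group there, the hydrogen member a hydrogen atom. On the left-hand side this group stands on the carbon of the nitrile oxide; on the right-hand side it stands on the same atom, now a ring carbon. On each side it is attached directly to an atom whose bonds change, the atom that takes up the new bond C2-C5.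

Reactants and products keep the structures optimised at B3LYP-D3(BJ)/def2-SVP, at whichever level their energy is computed; both reaction energies are defined alike: the difference between the separate, relaxed molecules of the two sides, with the left-hand side subtracted; lower means more negative or less positive, and a lower member is named only where the two differ by more than 1.0 kcal/mol; the reaction energies compared are electronic ones, for the gas phase.

At B3LYP/def2-SVP the ethyl member shows a reaction energy of -38.3 kcal/mol, the hydrogen member one of -40.4 kcal/mol, so that the hydrogen member lies 2.1 kcal/mol lower.

The reaction energies at B3LYP-D3(BJ)/def2-SVP are -45.4 kcal/mol (the ethyl member) and -45.8 kcal/mol (the hydrogen member); neither is named as the lower, since 0.4 kcal/mol is too close to call.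

The difference, the hydrogen member's reaction energy less the ethyl member's, is what a formal exchange would cost or give: the hydrogen member's reaction forwards together with the ethyl member's backwards.

The ethyl member's reaction energy shifts by -7.1 kcal/mol between B3LYP/def2-SVP and B3LYP-D3(BJ)/def2-SVP; the hydrogen member's shifts by -5.4 kcal/mol; that takes the difference from -2.1 kcal/mol to -0.4 kcal/mol: a change of 1.7 kcal/mol.

In this class, where 865 pairs of 961 reactions are counted, this change of level shifts a reaction energy by 7.4 kcal/mol and the difference within a pair by 0.6 kcal/mol, median sizes; in eight pairs out of ten the difference changes by at most 1.3 kcal/mol; a lower member is named at B3LYP/def2-SVP in 597 pairs; at B3LYP-D3(BJ)/def2-SVP that member stays lower in 528, gives way in 8, and the call is too close in 61; this pair is part of that count.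

In the case of one more pair from this class, no correction is applied: the difference at B3LYP/def2-SVP is taken over at B3LYP-D3(BJ)/def2-SVP, and eight times out of ten that misses by 1.3 kcal/mol or less; in 528 of the 597 ranked pairs the lower member stays the same; single reaction energies are shifted at least twice as much, 7.4 kcal/mol against 0.6 kcal/mol in the median; the accuracy of either level is not what these counts test.

This pair: a change of 1.7 kcal/mol in the difference, outside the 1.3 kcal/mol that covers eight pairs in ten; the ranking that can be given at B3LYP/def2-SVP, with the hydrogen member lower, is too close to call at B3LYP-D3(BJ)/def2-SVP.

How often such an estimate holds was counted on some computed cases of the class; for further cases it may hold less often.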